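A: On seeing `[H]/N=[C:3]([C:8](=O)O)/[CH:1]=[CH:6]\[CH3:9]`, the forecaster thought of a hydrogen shift coupled to a fragmentation. H9 sits on the methyl carbon C9, and the carboxyl carbon C8 hangs on C3. The forecaster pictured H9 crossing a cyclic arrangement to C8 while the carboxyl group departs.

B: What do the drawn structures demand?

A: C8-H9 forms. C9-H9 breaks and C8-C3 breaks. C9-C6 rises to a double bond, C1-C6 drops to a single bond, and C3-C1 rises to a double bond. The products are `C=CC=C=N` and `O=CO`. The reacting atoms make a ring of six at the transition state.

B: How did the forecaster argue toward a barrier?

A: The forecaster reasoned that cleaving a carbon-carbon single bond and a methyl carbon-hydrogen bond in one event should be costly. It thought that nothing in the gas phase would offer acceleration through charge separation. The forecaster judged the allylic position of H9 and the conjugation of the new cumulene with the vinyl group to be helpful. It reasoned that an energetically demanding cumulene product would push the cost up again.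

B: And the geometry?

A: The forecaster expected H9 to lie roughly midway between its two carbons. It thought that the breaking bond would be somewhat the shorter of the two, since donor and acceptor carbon should be alike in character. The forecaster concluded that the transition state would be central, given that hydrogen position.

B: Then the optimised saddle point. Where is H9?

A: On the acceptor side the structure has a C8-H9 distance of 1.37 Å at the transition state, against a C8-H9 distance of 1.11 Å at the product end of the path. On that contact, the blind forecast of 1.45 Å for C8-H9 at the transition state was 0.08 Å too long, which counts as a hit.

B: The donor side?

A: The methyl bond starts from a C9-H9 distance of 1.10 Å at the reactant end of the path and the saddle point shows a C9-H9 distance of 1.41 Å at the transition state. The forecast of 1.35 Å for C9-H9 was 0.06 Å too short, which counts as a hit.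

B: What about the carbon-carbon bond?

A: It goes from a C8-C3 distance of 1.54 Å at the reactant end of the path to a C8-C3 distance of 2.16 Å at the transition state.

B: Which motion carries the system over the top?

A: The saddle point has a single imaginary frequency of 1408i cm-1. In that mode, of the stretching of the three forming and breaking bonds in the imaginary mode, C9-H9 makes up 50%, and of the stretching of the three forming and breaking bonds in the imaginary mode, C8-H9 makes up 49%.

B: How far have the bonds come? Say what you count in.

A: A convention: by bond order is meant the Wiberg bond order in the IAO basis, by charge the IAO charge, at B3LYP-D3(BJ)/def2-SVP. For the hydrogen, C8-H9 has made 52% of its change in bond order at the transition state and C9-H9 has made 55% of its change in bond order. For the skeleton, C8-C3 has made 68% of its change in bond order. Over the set, the three forming and breaking bonds have made 58% of their change in bond order on average.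

B: So, the look of the transition state?

A: The blind forecast that the transition state would be central holds: the transition state is central.

B: Does charge move on the carboxyl carbon?

A: C8 carries a charge of 0.48 e on C8 at the reactant end of the path and a charge of 0.37 e on C8 at the transition state.

B: Now the energies. Under which convention?

A: Here the level is ωB97M-V/def2-TZVP//B3LYP-D3(BJ)/def2-SVP in the gas phase and the energies are given in electronic energy, unless something else is named; a barrier is counted from the minimum at the reactant end of the path. The products lie at a reaction energy of 28.0 kcal/mol in electronic energy between the minima at the two ends of the path at ωB97M-V/def2-TZVP//B3LYP-D3(BJ)/def2-SVP in the gas phase.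

B: And the height of the climb, across functionals?

A: The geometry level itself yields a barrier of 62.1 kcal/mol in electronic energy above the minimum at the reactant end of the path at B3LYP-D3(BJ)/def2-SVP in the gas phase. A second functional returns a barrier of 66.4 kcal/mol in electronic energy above the minimum at the reactant end of the path at M06-2X/def2-TZVP//B3LYP-D3(BJ)/def2-SVP in the gas phase. The reference calculation arrives at a barrier of 68.2 kcal/mol in electronic energy above the minimum at the reactant end of the path at ωB97M-V/def2-TZVP//B3LYP-D3(BJ)/def2-SVP in the gas phase.

B: Against the forecast?

A: For this quantity, the blind forecast of 46.0 kcal/mol for the barrier in electronic energy above the minimum at the reactant end of the path at ωB97M-V/def2-TZVP//B3LYP-D3(BJ)/def2-SVP in the gas phase was 22.2 kcal/mol too low.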